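Here is the reaction, and you start with the groups at its reacting atoms: `[CH:9]#[N+:6][NH-:7].C[C:1](c1ncco1)=[O:3]>>C[C@:1]1(c2ncco2)[NH:7][N:6]=[CH:9][O:3]1`.

The step drawn here, read from left to right, is a 1,3-dipolar cycloaddition of a nitrile imine to a carbonyl group.

What do you have on the left? The nitrile imine `[CH:9]#[N+:6][NH-:7]` is a chain of three atoms: C9 at one end bears one hydrogen, N6 in the middle bears the positive formal charge, and N7 at the other end bears one hydrogen and the negative formal charge. The ketone `C[C:1](=[O:3])c1ncco1` has its carbonyl carbon C1 flanked by a methyl group and an oxazole ring, attached through the ring carbon between the ring oxygen and the ring nitrogen.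

And on the right? You have one molecule with no formal charges, `C[C@:1]1(c2ncco2)[NH:7][N:6]=[CH:9][O:3]1`, built on a five-membered ring of C1, N7, N6, C9 and O3. Which bonds are new? C9-O3 forms and N7-C1 forms. Which are gone? No bond is cut outright: C9-N6, a triple bond on the left, is a double bond on the right, and O3-C1 drops to a single bond. C1 now has four different neighbours, and the product is drawn with a defined configuration at that centre.

The geometries come from B3LYP-D3(BJ)/def2-SVP and stay the same at both levels; all energies are electronic energies in the gas phase; reaction energies are differences between the separate, relaxed molecules of the two sides.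

This step's reaction energy reads -47.4 kcal/mol at B3LYP-D3(BJ)/def2-SVP and -54.8 kcal/mol at ωB97M-V/def2-TZVP; the shift is -7.4 kcal/mol.

In this class, with 67 steps counted, the shift has a median of -5.9 kcal/mol, eight of ten from -7.6 kcal/mol to -4.9 kcal/mol; among those counted, this step lies inside that span.

Given a further step of the class, take 5.9 kcal/mol off the value at B3LYP-D3(BJ)/def2-SVP, and the result estimates its reaction energy at ωB97M-V/def2-TZVP, allowing 1.7 kcal/mol, as far as that span reaches from the median; what the margin covers is the shift's spread among the counted steps, not the error of either level.

For this step the rule yields -47.4 kcal/mol less 5.9 kcal/mol, that is -53.3 kcal/mol; the value computed at ωB97M-V/def2-TZVP is -54.8 kcal/mol, a gap of 1.5 kcal/mol, inside the margin.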